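`N[CH:3]=O.O=C1O[NH:5][C:4]1=O`

Student: How does the hydrogen on the amide carbon end up on the ring carbon C4, and what does that step cost?

Tutor: The way in is to read the structures slowly. We begin at the reactant end of the path, with the two partners as drawn: `N[CH:3]=O.O=C1O[NH:5][C:4]1=O>>N[C:3](=O)[NH:5]OC(=O)[CH:4]=O`. One partner, `N[CH:3]=O`, is a small amide: C3 carries an amino group, a doubly bonded oxygen and the hydrogen H3. The other partner, `O=C1O[NH:5][C:4]1=O`, is a ring of four atoms: N5, C4, a further carbonyl carbon and a ring oxygen. Both ring carbons carry a doubly bonded oxygen, and N5 carries a hydrogen of its own and is bonded to C4 and to the ring oxygen.

Now read the other side of the arrow. The product, `N[C:3](=O)[NH:5]OC(=O)[CH:4]=O`, is an open chain. C3 is bonded to N5 there, and C4 bears the former H3. Two bonds must form, C4-H3 and N5-C3, and two must break, C3-H3 and N5-C4. The bond N5-C4 belongs to the ring, so the ring opens. The ring oxygen stays on N5, and the further carbonyl carbon stays on C4. H3 passes from C3 to C4 and N5 passes from C4 to C3, an exchange of partners between the two carbons. In the transition state the reacting atoms C3, H3, C4 and N5 form a ring of four atoms.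

That leaves three things open. Where on the path does the transition state lie? How high is it? Do the four bonds change in one stage or in separate stages?

For what comes next, the level is B3LYP-D3(BJ)/def2-SVP in the gas phase and the energies are given in electronic energy, unless something else is named; a barrier is counted from the complex of the two partners. Also, bond orders are Wiberg bond orders in the IAO basis and charges are IAO charges.

Look at the four bonds in the two partners, the two that form and the two that break, with their distances and bond orders. At 1% of the stretch of the path in which the bonds change the electronic energy at B3LYP-D3(BJ)/def2-SVP in the gas phase is 19.6 kcal/mol above the complex of the two partners, with C4-H3 at 2.02 Å (bond order 0.03), N5-C3 at 2.29 Å (0.06), C3-H3 at 1.12 Å (0.85), N5-C4 at 1.46 Å (0.97).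

Next, take the saddle point. Where does it lie? The transition state comes at 39% of the stretch of the path in which the bonds change. Judged by how far the bond changes have come, the transition state is central.

How high is it? The calculation gives a barrier of 55.8 kcal/mol in electronic energy above the complex of the two partners at B3LYP-D3(BJ)/def2-SVP in the gas phase. Beside it stands a barrier of 62.9 kcal/mol in electronic energy above the complex of the two partners at ωB97M-V/def2-TZVP//B3LYP-D3(BJ)/def2-SVP in the gas phase.

How do the bonds compare at the saddle point? At the transition state, N5-C3 is less advanced than C4-H3, and at the transition state, N5-C3 is less advanced than C3-H3. At the transition state, C3-H3 is further along than N5-C4.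

And the stages? Along the path the bonds change in one stage. Where along the stretch does each bond reach its midpoint? C3-H3 is half changed at 36% of the stretch of the path in which the bonds change, and C4-H3 is half changed at 39% of that stretch. N5-C3 is half changed at 48% of that stretch, and N5-C4 is half changed at 52% of that stretch.

Past the saddle point, look again at the same four bonds, the distances of the two that form and of the two that break. At 75% of the stretch of the path in which the bonds change the electronic energy at B3LYP-D3(BJ)/def2-SVP in the gas phase is 18.0 kcal/mol above the complex of the two partners, with C4-H3 at 1.13 Å (bond order 0.85), N5-C3 at 1.57 Å (0.83), C3-H3 at 2.15 Å (0.01), N5-C4 at 1.88 Å (0.32). At 75% of that stretch the path is not yet at its end: the energy there lies 33.4 kcal/mol above the minimum at the product end of the path. The step carries a -15.4 kcal/mol reaction energy in electronic energy between the minima at the two ends of the path at B3LYP-D3(BJ)/def2-SVP in the gas phase.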